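I look at the drawing: `F[C:7]([CH:1]=[CH2:2])=[CH2:9].CC(C)C(=O)[CH:5]=[CH2:4]>>CC(C)C(=O)[C@H:5]1[CH2:2][CH:1]=[C:7](F)[CH2:9][CH2:4]1`. Fluorine sits on C7. C7 carries the methylene end C9 and also C1, and C1 carries the methylene end C2. In the other molecule, C5 bears the carbonyl group with its isopropyl group, and C4 is a bare methylene end. So I pair the ends. Two bonds must form: C2-C5 and C9-C4. C2-C1 drops to a single bond. C7-C9 drops to a single bond. C5-C4 drops to a single bond. C1-C7 rises to a double bond. The product carries a ring of six atoms, with fluorine on its double bond.

The step drawn here, read from left to right, is a Diels-Alder reaction.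

The transition state I want is the endo one, and it is s-cis, with the carbonyl oxygen on the same side of its bond to C5 as the double bond C5-C4. How high is it? From the structures one would expect the ketone to lower the empty orbital of its molecule and to speed the step. The forecaster reasoned that a lone pair on fluorine would raise the filled orbital of the other molecule. The forecaster concluded that these effects should set the height of the barrier, and that the energy gain should come from two pi bonds becoming two sigma bonds.

Now I need terms for the numbers: unless something else is named, an energy here is an electronic energy at ωB97M-V/def2-TZVP on geometries from B3LYP-D3(BJ)/def2-SVP in the gas phase and a barrier is counted from the separated molecules. The calculation gives this saddle point a 16.3 kcal/mol barrier in electronic energy above the separated molecules at ωB97M-V/def2-TZVP//B3LYP-D3(BJ)/def2-SVP in the gas phase. On the height of the climb, the blind forecast of 18.0 kcal/mol for the barrier in electronic energy above the separated molecules at ωB97M-V/def2-TZVP//B3LYP-D3(BJ)/def2-SVP in the gas phase proved 1.7 kcal/mol too high, which counts as a hit.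

I go on to the other kinds of energy, one at a time. Zero-point energy is the vibrational energy a molecule keeps even at absolute zero. Adding it, I arrive at an 18.1 kcal/mol barrier in electronic energy with zero-point energy above the separated molecules at ωB97M-V/def2-TZVP//B3LYP-D3(BJ)/def2-SVP in the gas phase. The next step brings a 17.3 kcal/mol barrier in enthalpy above the separated molecules at ωB97M-V/def2-TZVP//B3LYP-D3(BJ)/def2-SVP in the gas phase. Then I reach a 31.4 kcal/mol barrier in free energy (harmonic, 1 atm) above the separated molecules at ωB97M-V/def2-TZVP//B3LYP-D3(BJ)/def2-SVP in the gas phase. Treating the low modes differently brings a 32.0 kcal/mol barrier in free energy (low modes after Grimme, 1 atm) above the separated molecules at ωB97M-V/def2-TZVP//B3LYP-D3(BJ)/def2-SVP in the gas phase. Changing the standard state brings a 29.5 kcal/mol barrier in free energy (harmonic, 1 M) above the separated molecules at ωB97M-V/def2-TZVP//B3LYP-D3(BJ)/def2-SVP in the gas phase. Changing both brings a 30.1 kcal/mol barrier in free energy (low modes after Grimme, 1 M) above the separated molecules at ωB97M-V/def2-TZVP//B3LYP-D3(BJ)/def2-SVP in the gas phase.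

Now I hold the structures still and change the method. Keeping the structures of the saddle point and of the minima on both sides as B3LYP-D3(BJ)/def2-SVP gave them, the barrier in electronic energy above the separated molecules in the gas phase is 9.2 kcal/mol at B3LYP-D3(BJ)/def2-SVP, 15.5 kcal/mol at M06-2X/def2-TZVP, 15.2 kcal/mol at ωB97X-D/6-311+G(d,p), 16.3 kcal/mol at ωB97X-D/def2-TZVP and 16.3 kcal/mol at ωB97M-V/def2-TZVP. I take the shifts one by one. Set against the barrier of the geometry's own method, from B3LYP-D3(BJ)/def2-SVP to M06-2X/def2-TZVP//B3LYP-D3(BJ)/def2-SVP the barrier, counted from the separated molecules, rises by 6.3 kcal/mol; both barriers are in electronic energy in the gas phase. Likewise, from B3LYP-D3(BJ)/def2-SVP to ωB97X-D/6-311+G(d,p)//B3LYP-D3(BJ)/def2-SVP the barrier, counted from the separated molecules, rises by 6.0 kcal/mol; both barriers are in electronic energy in the gas phase. And from B3LYP-D3(BJ)/def2-SVP to ωB97X-D/def2-TZVP//B3LYP-D3(BJ)/def2-SVP the barrier, counted from the separated molecules, rises by 7.1 kcal/mol; both barriers are in electronic energy in the gas phase.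

Where does the step lead? The path ends with a reaction energy that comes to -45.9 kcal/mol in electronic energy between the minima at the two ends of the path at ωB97M-V/def2-TZVP//B3LYP-D3(BJ)/def2-SVP in the gas phase. The geometry's own method gives a reaction energy that comes to -43.7 kcal/mol in electronic energy between the minima at the two ends of the path at B3LYP-D3(BJ)/def2-SVP in the gas phase. The two sides also show a reaction energy that comes to -46.9 kcal/mol in electronic energy between the separate, relaxed molecules of the two sides at ωB97M-V/def2-TZVP//B3LYP-D3(BJ)/def2-SVP in the gas phase. The blind forecast of -40.0 kcal/mol for the reaction energy in electronic energy between the separate, relaxed molecules of the two sides at ωB97M-V/def2-TZVP//B3LYP-D3(BJ)/def2-SVP in the gas phase proved 6.9 kcal/mol too high.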